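You start with the groups on and next to the reacting atoms, and you read them off this drawing: `N#CC[C:9](CC#N)=[CH:4][CH2:5][N:8]=[N+:2]=[N-:1]>>N#CC[C:9](CC#N)([CH:4]=[CH2:5])[N:1]=[N+:2]=[N-:8]`. As drawn, from left to right, this step is a [3,3]-sigmatropic shift of an allylic azide (Winstein rearrangement). What does the reactant carry? C9 bears two cyanomethyl groups and is double-bonded to C4, a carbon with one hydrogen. C4 is joined to C5, a methylene carbon, and C5 holds the azide group through N8. Inside that azide, N2 is the central nitrogen with the formal positive charge, and N1 is the terminal nitrogen with the formal negative charge. Which bonds must change? N1-C9 forms, and N8-C5 breaks. C5-C4 rises to a double bond, and C4-C9 drops to a single bond. What do you find in the product? C9 holds the azide group through N1, and it also holds a vinyl group made of C4 and C5, with C5 as the methylene end. N8 is the terminal nitrogen of the azide there, and it has the formal negative charge. The structures are the gas-phase ones throughout, and a solvent model is laid on them in single-point calculations; all barriers rest on electronic energies from B3LYP-D3(BJ)/def2-SVP; as its zero a barrier has the reactant at its lowest located minimum. This step has a barrier of 25.0 kcal/mol in the gas phase and one of 24.3 kcal/mol in a conductor-like polarizable continuum model of toluene: a change of -0.7 kcal/mol. With 140 steps of this class counted, the barrier shifts by a median of -0.9 kcal/mol, in eight of ten steps by -1.4 kcal/mol to -0.4 kcal/mol; this step is one of the counted; it lies within that span. If a further step of this class is in question, the barrier in the gas phase less 0.9 kcal/mol serves as the estimate of the one in the conductor-like model of toluene, the margin being 0.5 kcal/mol (so far does the span reach from its median); the margin is on the shift alone, not on how true the continuum model is; more than half of the median shift is margin here (0.5 kcal/mol of 0.9 kcal/mol): the direction carries to a further step, the size much less so. This step's barrier by the rule is 25.0 kcal/mol less 0.9 kcal/mol, which is 24.1 kcal/mol, while the conductor-like model of toluene gives 24.3 kcal/mol; the two lie 0.2 kcal/mol apart, inside the margin; with nothing taken off the gap would be 0.7 kcal/mol.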